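What could the forecaster see? It could see the drawn structures, the bonds that change, the level of theory and the medium. What it could not see was any energy, any distance or any charge from the calculation. The drawing is this: `C/[N:5]=[C:3](\c1ccc(-c2cccc(Cl)c2)cc1)[N:7]=[N+:6]=[N-:8]>>C[n:5]1[c:3](-c2ccc(-c3cccc(Cl)c3)cc2)[n:7][n:6][n:8]1`. As drawn, from left to right, this step is an azide-tetrazole ring closure.

On the left, N5 carries a methyl group and is double-bonded to C3. C3 also carries a biaryl group with a chlorine on its outer ring, and the azide chain runs from C3 through N7 and N6 to N8 at its end. On the right, N5 and N8 are joined. The new bond N5-N8 forms, and the product holds a five-membered ring of four nitrogens and one carbon.

Three things have to be known: how high the barrier stands, how long the forming bond is at the top, and where on the path the top lies.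

The forecaster reasoned that the lone pair on N5 would attack N8 as the azide chain reorganises. The forecaster expected the reactant to need a turn of the azide toward N5 first. It reasoned that this turn would add to the barrier. The forecaster judged the loss of azide linearity to be the main cost of the climb. It thought the methyl group on N5 should help the closure a little. The forecaster argued that closing the tetrazole ring should release a good deal of energy. It inferred that the transition state should come early with the forming N5-N8 bond still long. The forecaster concluded with a single value for the barrier in free energy and a single value for the N5-N8 distance.

Now to the calculation. Any height needs its terms: barriers are counted from the reactant at its lowest located minimum; unless something else is named they are given in free energy (low modes after Grimme, 1 M), in the gas phase, at M06-2X/def2-TZVP//B3LYP-D3(BJ)/def2-SVP. How high is the climb to the transition state? The calculation arrives at a barrier of 16.9 kcal/mol in free energy (low modes after Grimme, 1 M) above the reactant at its lowest located minimum at M06-2X/def2-TZVP//B3LYP-D3(BJ)/def2-SVP in the gas phase. The blind forecast of 20.0 kcal/mol for the barrier in free energy (low modes after Grimme, 1 M) above the reactant at its lowest located minimum at M06-2X/def2-TZVP//B3LYP-D3(BJ)/def2-SVP in the gas phase was 3.1 kcal/mol too high.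

And what separates the two ends of the step? Here the computed answer is a -18.4 kcal/mol reaction energy in free energy (low modes after Grimme, 1 M) between the separate, relaxed molecules of the two sides at M06-2X/def2-TZVP//B3LYP-D3(BJ)/def2-SVP in the gas phase.

Is the structure at the top a genuine saddle point? It carries a single imaginary frequency of 283i cm-1. How many stages lie on the path? Along the path the bonds change in one stage.

Where does the forming bond stand at the top? The optimised structure has an N5-N8 distance of 2.20 Å at the transition state. The forecast of 1.95 Å for N5-N8 was 0.25 Å too short. The path ends with an N5-N8 distance of 1.35 Å at the product end of the path.

A distance still leaves open how much bonding has shifted. For that, two other measures are needed: charges are IAO charges and bond orders are Wiberg bond orders in the IAO basis, at B3LYP-D3(BJ)/def2-SVP. Take the two atoms that are to join. N5 shows a charge of -0.32 e on N5 at the reactant end of the path and a charge of -0.25 e on N5 at the transition state. N8, at the end of the azide chain, shows a charge of -0.13 e on N8 at the reactant end of the path and a charge of -0.08 e on N8 at the transition state.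

How much of the new bond exists at the transition state? The new link shows a bond order of 0.32 for N5-N8, and N5-N8 has covered 23% of the way to its product bond order. What of the bonds around it? Beside it stand a bond order of 1.08 for C3-N7, a bond order of 1.73 for N5-C3 and a bond order of 2.21 for N6-N8. On the place of the transition state along the path, the blind forecast that the transition state would be early holds: the saddle point is early.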